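Take the drawing and see what sits where: `C/[N+:3]([CH2-:9])=[CH:4]/C#N.CO/[CH:7]=[CH:2]/C>>CO[C@@H:7]1[CH2:9][N:3](C)[C@@H:4](C#N)[C@H:2]1C`. In the ylide you have a methyl group on N3, a cyano group on C4, and C9 as a methylene end; in the alkene you have a methoxy group on C7 and a methyl group on C2. As drawn, from left to right, this step is a 1,3-dipolar cycloaddition of an azomethine ylide to an alkene. Where are the charges as drawn? N3 carries the formal positive charge and C9 the formal negative charge, and N3 is double-bonded to C4. Which new bonds do you draw? C4-C2 forms between the cyano-bearing carbon and the methyl-bearing alkene carbon. C9-C7 forms between the methylene end and the methoxy-bearing carbon. And the alkene? C2-C7 drops to a single bond, as does N3-C4 in the ylide. What is new in the product? You now have a five-membered ring containing N3, with no formal charges left. C4, C2 and C7 each bear one hydrogen, their own group and two ring bonds, and each is a stereocentre as drawn. Both barriers are electronic energies in the gas phase, counted from the separated molecules, on geometries from B3LYP-D3(BJ)/def2-SVP. Between M06-2X/def2-TZVP and ωB97M-V/def2-TZVP this step's barrier moves by -0.3 kcal/mol: from 7.6 kcal/mol to 7.3 kcal/mol. Over 61 steps of the class, computed alike, that change has a median of -0.3 kcal/mol; its middle eight tenths run from -0.7 kcal/mol to 0.0 kcal/mol: this step lies inside that span. The class's median move is small, -0.3 kcal/mol, so it is the allowance that counts; for a next step of this class computed alike, add the class's median to its barrier at M06-2X/def2-TZVP and allow 0.4 kcal/mol either way for the barrier at ωB97M-V/def2-TZVP: eight of ten or more of the counted steps lay inside. For this step the sum of 7.6 kcal/mol and the median is 7.3 kcal/mol; the barrier at ωB97M-V/def2-TZVP is 7.3 kcal/mol, 0.0 kcal/mol away, within the allowance; without the median the distance is 0.3 kcal/mol. The 61 steps counted include this step.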